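`COC(=O)[C@@H]1C[C@H:1]2[N:5]=[N:6][C@:9]1(C)[N:2]=[N:3]2>>COC(=O)[C@@H]1C[CH:1]=[N:5][N:6]=[C:9]1C.[N:3]#[N:2]`

`CO[C@H]1C[C@@H:1]2[N:5]=[N:6][C@@:9]1(C)[N:2]=[N:3]2>>CO[C@H]1C[CH:1]=[N:5][N:6]=[C:9]1C.[N:3]#[N:2]`

One class holds both reactions shown: taken from left to right as drawn, either one is a retro-Diels-Alder loss of dinitrogen from the bridged adduct of an azine and an alkene or allene.

What stays the same in both: the methoxycarbonyl member and the methoxy member each start from one bridged molecule and end as two molecules. On the left-hand side C1 and C9 are the bridgeheads, with a hydrogen on C1 and a methyl group on C9. Three two-atom bridges link them: N5 and N6, drawn with a double bond; N2 and N3, also drawn with a double bond; and a two-carbon bridge, made of a methylene on C1 and a ring carbon on C9. The right-hand side holds dinitrogen and a six-membered ring of four carbons and two nitrogens. Note for later, valid for both members: C9-N2 and N3-C1 break. N2-N3 rises to a triple bond, C9-N6 and C1-N5 each rise to a double bond, and N5-N6 drops to a single bond. Now the changed group, which stands on the ring carbon bonded to C9. The methoxycarbonyl member has its methoxycarbonyl group there, attached through the carbonyl carbon; the methoxy member has its methoxy group there, attached through oxygen. On both sides of each reaction the group's ring carbon is next to C9, and the methylene separates it from C1.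

Structures are not part of the comparison: reactants and products are those of B3LYP-D3(BJ)/def2-SVP, and so are the harmonic frequencies; both reaction energies are defined alike: the difference between the separate, relaxed molecules of the two sides, with the left-hand side subtracted; the four reaction energies are computed at B3LYP-D3(BJ)/def2-SVP for the gas phase; reaction energies are ranked with their signs, the more negative being the lower, and not ranked at 1.0 kcal/mol or less apart; in the free energies the temperature is 298.15 K and each molecule is an ideal gas at 1 atm; both reactions split one molecule into two; the entropy gained with the new free motion enters only the free energy, with a minus sign.

The reaction energies in electronic energy are -33.6 kcal/mol (the methoxycarbonyl member) and -32.6 kcal/mol (the methoxy member): a difference of 1.0 kcal/mol, too close to call.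

In free energy the methoxycarbonyl member shows a reaction energy of -49.1 kcal/mol, the methoxy member one of -47.8 kcal/mol: a difference of 1.3 kcal/mol, and the methoxycarbonyl member lies lower.

The difference, the methoxy member's reaction energy less the methoxycarbonyl member's, is itself a reaction energy: that of a formal exchange, the methoxy member's reaction run forwards and the methoxycarbonyl member's run backwards.

The step from electronic energy to free energy changes the reaction energy of the methoxycarbonyl member by -15.5 kcal/mol and that of the methoxy member by -15.2 kcal/mol; the difference was +1.0 kcal/mol and becomes +1.3 kcal/mol: a change of 0.3 kcal/mol.

For this class the count runs over 416 pairs, which draw on 385 reactions: a reaction energy shifts by 15.3 kcal/mol in the median, a difference by 0.2 kcal/mol (sizes only); eight in ten differences change by 0.4 kcal/mol at most; of 191 pairs with a lower member in electronic energy, that member is still the lower in free energy in 174, the other one in none, and the call is too close in 17; the pairs counted for the class include this pair.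

For a pair of the class that was not counted, no correction is applied: the difference in electronic energy is taken over in free energy, and eight times out of ten that misses by 0.4 kcal/mol or less; of the 191 ranked pairs the ranking survives in 174; one reaction energy alone shifts by 15.3 kcal/mol in the median, at least double the 0.2 kcal/mol of a difference; the accuracy of the harmonic treatment is not what these counts test.

The rule, applied to this pair, misses by 0.3 kcal/mol, within the 0.4 kcal/mol allowed; in electronic energy no lower member can be named, while in free energy the methoxycarbonyl member lies lower.

How often such an estimate holds was counted on some computed cases of the class; for further cases it may hold less often.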